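How high is the barrier of the step `CO[C:7](=[C:8](C)C)[CH3:1].[O:2]=[CH2:6]>>CO[C:7]([C:8](C)(C)[CH2:6][OH:2])=[CH2:1]`, and what does its transition state look like? The forecaster saw only the structures and the bonds that change; it saw no number of the calculation. Partner A is `CO[C:7]([CH3:1])=[C:8](C)C`, which bears C1, C7, C8 and H1, and partner B is `[CH2:6]=[O:2]`, which bears O2 and C6. C7 carries the methoxy group and is double-bonded to C8, which bears two methyl groups. C1 is the methyl carbon on C7 and carries H1. The reacting atoms C8, C6, O2, H1, C1 and C7 form a ring of six atoms at the transition state. C8-C6 and O2-H1 form and C1-H1 breaks. C8-C7 drops to a single bond, C7-C1 rises to a double bond, and C6-O2 drops to a single bond.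

The forecaster reasoned that the methoxy group on C7 would push electron density onto C8. It expected C8 to be the end that attacks C6 of partner B, with the transfer of H1 from C1 to O2 trailing that attack. It reasoned that this push and pull would lower the barrier. It thought that partner B would add to that ease, being reactive and open to attack. Against this, it reasoned that C8 would pay a cost in becoming a carbon with four carbon neighbours, and that H1 would have to come from a methyl group. The forecaster judged that the barrier would come from a balance of these gains and costs. It expected C8-C6 to be fairly advanced at the transition state, since that interaction should drive the process. O2-H1 should still be long, with H1 still closer to C1 than to O2. The forecaster concluded that the overall progress would be intermediate, so the transition state should be central.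

The geometry comes first. At the product end of the path the two new bonds have a C8-C6 distance of 1.55 Å at the product end of the path and an O2-H1 distance of 0.97 Å. The optimised transition state has a C8-C6 distance of 1.88 Å at the transition state, and the forecast of 2.05 Å for C8-C6 is 0.17 Å longer than the calculated value. For the bond from oxygen to the travelling hydrogen, the same structure shows an O2-H1 distance of 1.43 Å; the forecast of 1.45 Å for O2-H1 is 0.02 Å longer than the calculated value and counts as a hit. The bond that breaks starts from a C1-H1 distance of 1.10 Å at the reactant end of the path and reaches a C1-H1 distance of 1.25 Å at the transition state.

The energies come next. Energies are given in electronic energy at ωB97M-V/def2-TZVP//B3LYP-D3(BJ)/def2-SVP in the gas phase, unless something else is named, and a barrier is counted from the complex of the two partners. Between the two ends of the step the calculation has a -19.3 kcal/mol reaction energy in electronic energy between the minima at the two ends of the path at ωB97M-V/def2-TZVP//B3LYP-D3(BJ)/def2-SVP in the gas phase. Partner A needs 29.8 kcal/mol of electronic energy to distort partner A into its transition-state shape at B3LYP-D3(BJ)/def2-SVP in the gas phase. Partner B asks for 17.2 kcal/mol of electronic energy to distort partner B into its transition-state shape at B3LYP-D3(BJ)/def2-SVP in the gas phase. Against these stands an electronic interaction energy of -35.5 kcal/mol between the two distorted partners at the transition state at B3LYP-D3(BJ)/def2-SVP in the gas phase. A further figure for the step is a barrier of 11.6 kcal/mol in electronic energy above the separated molecules at B3LYP-D3(BJ)/def2-SVP in the gas phase. The height asked about is a barrier of 21.0 kcal/mol in electronic energy above the complex of the two partners at ωB97M-V/def2-TZVP//B3LYP-D3(BJ)/def2-SVP in the gas phase; the blind forecast of 19.0 kcal/mol for the barrier in electronic energy above the complex of the two partners at ωB97M-V/def2-TZVP//B3LYP-D3(BJ)/def2-SVP in the gas phase lies 2.0 kcal/mol under the calculated value and counts as a hit.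

The look of the transition state remains. By bond order is meant the Wiberg bond order in the IAO basis, by charge the IAO charge, at B3LYP-D3(BJ)/def2-SVP. The three bonds that form and break stand at a bond order of 0.56 for C8-C6 at the transition state, a bond order of 0.28 for O2-H1 and a bond order of 0.60 for C1-H1. The carbon chain and the carbonyl group show a bond order of 1.25 for C8-C7, a bond order of 1.23 for C7-C1 and a bond order of 1.37 for C6-O2. C8-C6 has covered 58% of the way to its product bond order, while O2-H1 has covered 33% of the way to its product bond order. C1-H1 has covered 36% of the way to its product bond order. The three forming and breaking bonds have made 42% of their change in bond order on average, and the blind forecast that the transition state would be central holds: the saddle point is central.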